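`CS(=O)(=O)[C:9]([CH:8]=[CH2:5])=[CH2:1].O=C1NC(=O)[CH:4]=[CH:2]1`

On the bench sheet this is a pair of reactions with one partner in common, the five-membered imide `O=C1[CH:2]=[CH:4]C(=O)N1`. Its ring carbons C2 and C4 each carry one hydrogen, and each stands next to a carbonyl carbon. The other partner is a diene with two methylene ends, C1 and C5, and two inner carbons, C9 and C8. In one case it is `[CH2:5]=[CH:8][C:9](=[CH2:1])S(C)(=O)=O`, where the sulfur of a methylsulfonyl group is bound directly to C9. In the other it is `C=CC(=C)C`, where a methyl group stands on that same carbon.

Drawn out in full, the methylsulfonyl member is `CS(=O)(=O)[C:9]([CH:8]=[CH2:5])=[CH2:1].O=C1NC(=O)[CH:4]=[CH:2]1>>CS(=O)(=O)[C:9]1=[CH:8][CH2:5][C@H:2]2C(=O)NC(=O)[C@H:4]2[CH2:1]1` and the methyl member is `C[C:9]([CH:8]=[CH2:5])=[CH2:1].O=C1NC(=O)[CH:4]=[CH:2]1>>C[C:9]1=[CH:8][CH2:5][C@@H:2]2C(=O)NC(=O)[C@@H:4]2[CH2:1]1`. Two bonds form, C5-C2 and C1-C4, and a six-membered ring closes onto the imide ring. C8-C9 rises to a double bond. C5-C8, C9-C1 and C2-C4 each drop to a single bond. C9 gains no new bond itself, so the varied group sits on an inner carbon, right next to C1, which does gain one.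

The forecaster reasoned that the imide was a strongly electron-poor partner. It reasoned that the barrier would depend on how well C1 and C5 could donate into the imide double bond. A weak donor like the methyl group should push electron density toward those two carbons. The methylsulfonyl group on C9 should pull density out of the diene and leave a mismatched pairing with the imide. The forecaster concluded that the methyl member would have the lower barrier, and it guessed how large the gap would be.

The setting, unless another is named: electronic energy, ωB97M-V/def2-TZVP//B3LYP-D3(BJ)/def2-SVP, the gas phase; a barrier is measured from the separated molecules. The members are compared by their exo transition states, and the endo ones are left out.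

The blind forecast that the methyl member would have the lower barrier does not hold: the barrier in electronic energy above the separated molecules at ωB97M-V/def2-TZVP//B3LYP-D3(BJ)/def2-SVP in the gas phase for the methyl member, 15.4 kcal/mol, is higher than that for the methylsulfonyl member, 12.6 kcal/mol.

Between the two members, the barrier in electronic energy above the separated molecules at ωB97M-V/def2-TZVP//B3LYP-D3(BJ)/def2-SVP in the gas phase of the methylsulfonyl member lies 2.8 kcal/mol below that of the methyl member. As for the size of that gap, the blind forecast of 4.0 kcal/mol for the gap by which the methyl member would lie below the other, both barriers taken in electronic energy above the separated molecules at ωB97M-V/def2-TZVP//B3LYP-D3(BJ)/def2-SVP in the gas phase, came out 6.8 kcal/mol too large.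

Now for the two transition states. The group on C9 stands next to C1. The bonds to ask about are C1-C4, then C5-C2. The charges are IAO charges and the bond orders are of Wiberg's kind, in the IAO basis, at B3LYP-D3(BJ)/def2-SVP.

C1-C4 and C5-C2 are about equally far along at the transition state of the methyl member. Looking at where each step stands on its way from the starting molecules to the ring, the transition state is early in both members. Setting the two structures side by side, the two members are about the same in the mean share of their change in bond order that the two forming bonds have made, the charge on C5, the charge on C1, the charge on C2, the charge on C4 and the synchronicity, all at the transition state.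

Where the step ends, the reaction energy in electronic energy between the separate, relaxed molecules of the two sides at ωB97M-V/def2-TZVP//B3LYP-D3(BJ)/def2-SVP in the gas phase for the methylsulfonyl member, -54.8 kcal/mol, is lower than that for the methyl member, -49.1 kcal/mol.

The calculation also offers a second look at the barriers: the barrier in electronic energy above the separated molecules at B3LYP-D3(BJ)/def2-SVP in the gas phase for the methyl member, 8.8 kcal/mol, is higher than that for the methylsulfonyl member, 6.1 kcal/mol.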